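I look where the forecaster looked: `C1CC1[C@]1(Cc2cc(F)ccc2)[N:1](CCC[CH2:7][Br:9])Cc2cnc3c(-c4ccc(C(F)(F)F)cc4)cnn3c21>>c1cc(ccc1-c1c2ncc3c(n2nc1)[C@@]([N+:1]1(CCC[CH2:7]1)C3)(C1CC1)Cc1cccc(c1)F)C(F)(F)F.[Br-:9]`. The change drawn is a ring closure in which an amine drives out bromide from its own chain. The forecaster thought first of charge: two neutral ends would become an ion pair. I check that against the drawing. N1 is neutral in the reactant and carries a positive charge in the product. Br9 appears in the product as a bromide ion. N1-C7 forms and C7-Br9 breaks. One bond forms and one breaks, so I have two bonds to follow and nothing more.

Now the reasoning, one step at a time. The forecaster reasoned that the gas phase would offer nothing to stabilise the growing charges. It reasoned that bromide would need to be well clear before the attraction within the ion pair could pay for the lost bond. The forecaster assumed that the tether would keep N1, C7 and Br9 from a perfectly straight line, and it thought this ring size should still tolerate a nearly backside approach. The forecaster expected the quaternary carbon beside N1 and the electron-poor fused ring system to reduce its nucleophilicity. The forecaster argued that the exposed lone pair and the polarisable aromatic framework should offset some of this. The forecaster inferred a figure for the barrier from these effects. The forecaster pictured C7-Br9 as stretched at the saddle point. It expected N1-C7 to be fairly advanced there and to stay longer than the final bond.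

I take the energy now. Both geometries and energies were obtained with OrbMol v2, a neural network potential. Barriers start from the reactant-side minimum, in gas-phase electronic energy. For this ring closure I get a barrier that comes to 30.2 kcal/mol. The blind guess of 25.0 kcal/mol for the barrier ended up 5.2 kcal/mol too low. Beside it I note a reaction energy that comes to 5.7 kcal/mol from the first minimum to the last, where the products remain together as an ion pair. The path was followed from a single starting conformer.

Now the bonds. I fix my two reference lengths, with C7-Br9 of length 1.95 Å at the reactant end of the path and N1-C7 measuring 1.52 Å at the path's end. The Wiberg bond orders are those of GFN2-xTB. I write down two values from the calculation: a bond order of 0.37 for N1-C7 at the saddle point and a bond order of 0.50 for C7-Br9. The computed structure has N1-C7 of length 1.96 Å in the transition structure. The guess of 2.02 Å for N1-C7 was 0.06 Å too long. On the other bond I find C7-Br9 measuring 2.57 Å in the transition structure. The forecast of 2.60 Å for C7-Br9 proved 0.03 Å too long. The potential imitates ωB97M-V/def2-TZVPD. The reaction energy is uphill only because nothing solvates the ions in the gas phase: in a polar solvent such a ring closure runs downhill, to the ammonium salt.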